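Let us start with what the forecaster could see, and what not. It had the two drawn structures, the list of bonds that change, and the question asked of it. It had no number from any calculation. On the board, partner A is `[CH2-:2]/[N+:4](C)=[CH:1]/C#N`, which bears C1, C2 and N4, and partner B is `[CH2:7]=[CH:5]C(F)(F)C(F)(F)F`, which bears C5 and C7. The whole step reads `C/[N+:4]([CH2-:2])=[CH:1]\C#N.FC(F)(F)C(F)(F)[CH:5]=[CH2:7]>>C[N:4]1[CH2:2][CH2:7][C@H:5](C(F)(F)C(F)(F)F)[C@@H:1]1C#N`. In partner A the nitrogen N4 carries a methyl group and the formal positive charge, the methylene carbon C2 carries the formal negative charge, and C1 bears the cyano group. In partner B the carbon C5 bears the pentafluoroethyl group and C7 is the unsubstituted methylene end. C1-C5 forms and C2-C7 forms, so a pyrrolidine ring closes.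

Now the reasoning from the structures alone. The forecaster reasoned that partner A has a high-lying occupied orbital and that partner B has a lowered empty one. It reasoned that the frontier gap would therefore be small, which should keep the climb from the complex within easy reach. The forecaster thought the cyano group would dampen partner A, and it thought the fluorinated group would help partner B only through induction. On the geometry, the forecaster argued that the largest orbital coefficients would sit on the bare methylene C2 and on the terminal C7. C2-C7 was therefore expected to be the tighter contact at the saddle point. The forecaster judged that C1-C5 would stay wider open, since it joins two substituted carbons. Finally, the forecaster inferred from an expected release of heat and an easy climb that the saddle point would come early.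

We turn to the endo saddle point as optimised, and we take the geometry bond by bond. For the contact between the two substituted carbons we find C1-C5 at 2.61 Å at the transition state, and the forecast of 2.60 Å for C1-C5 is 0.01 Å shorter than the calculated value and counts as a hit. The other contact, between the two methylene carbons, appears with C2-C7 at 2.34 Å. The forecast of 2.20 Å for C2-C7 is 0.14 Å shorter than the calculated value and counts as a hit. The vibration that carries the system over the top has a single imaginary frequency of 242i cm-1.

How far have the bonds come at that point? A word on definitions: bond orders are Wiberg bond orders in the IAO basis and charges are IAO charges, at B3LYP-D3(BJ)/def2-SVP. Counted that way, C1-C5 stands at 17% of its change in bond order at the transition state, while C2-C7 stands at 24% of its change in bond order. As to the place of the saddle point along the path, the blind forecast that the transition state would be early holds: this is an early transition state.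

What remains is the height. The convention for our energies is this: what follows is enthalpy at ωB97M-V/def2-TZVP on geometries from B3LYP-D3(BJ)/def2-SVP in the gas phase wherever nothing else is named, with each barrier counted from the complex of the two partners. Between the two ends, the computed path has a reaction energy of -52.0 kcal/mol in enthalpy between the minima at the two ends of the path at ωB97M-V/def2-TZVP//B3LYP-D3(BJ)/def2-SVP in the gas phase. The climb itself comes out as a barrier of 3.2 kcal/mol in enthalpy above the complex of the two partners at ωB97M-V/def2-TZVP//B3LYP-D3(BJ)/def2-SVP in the gas phase. On that height, the blind forecast of 12.0 kcal/mol for the barrier in enthalpy above the complex of the two partners at ωB97M-V/def2-TZVP//B3LYP-D3(BJ)/def2-SVP in the gas phase lies 8.8 kcal/mol over the calculated value.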